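The forecaster thought first of a carbon shift: in `[H]/[N:7]=[CH:3]/C1[CH:2]([OH:6])[CH:8]1C` the methyl-bearing ring carbon C8 would move from the carbinol carbon C2 to the imine carbon C3. The forecaster pictured the hydroxyl proton H6 travelling from O6 to N7 in the same motion. The product is `C[CH:8]1C([CH:2]=[O:6])[CH:3]1[NH2:7]`.

What can be read off the drawings? C8-C2 breaks and C3-C8 forms. O6-H6 breaks and N7-H6 forms. The unlabelled ring carbon stays bonded to C2, C3 and C8 on both sides, so one three-membered ring is exchanged for another. The reacting atoms O6, H6, N7, C3, C8 and C2 make a ring of six atoms at the transition state.

Where on the path would the saddle point lie? The forecaster reasoned that the change from alcohol to carbonyl and the change from imine to amine should roughly balance. It reasoned that the transition state should therefore sit in the middle of the path.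

How high would the barrier be? The forecaster judged the breaking of a carbon-carbon bond alongside a proton transfer to be a demanding reorganisation. It thought that the push from oxygen and the pull from nitrogen would help, and that the carbon migration would remain the hard part.

What would the geometry look like? The forecaster expected C8-C2 to be stretched past a normal length without being severed. The forecaster pictured H6 roughly midway between O6 and N7, and it expected O6-H6 to be only slightly stretched.

Now the calculation. The saddle point has C3-C8 at 2.39 Å and N7-H6 at 1.09 Å and C8-C2 at 1.94 Å and O6-H6 at 1.57 Å at the transition state. For reference, the path starts with C8-C2 measuring 1.49 Å at the reactant end of the path and O6-H6 measuring 0.99 Å.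

How far has each bond gone? Here by bond order is meant the Wiberg bond order in the IAO basis, by charge the IAO charge, at B3LYP-D3(BJ)/def2-SVP. For the proton, O6-H6 has covered 78% of the way to its product bond order at the transition state, and N7-H6 has covered 75% of the way to its product bond order. For the carbon skeleton, C8-C2 has covered 49% of the way to its product bond order, while C3-C8 has covered 22% of the way to its product bond order. Over the whole set, the four forming and breaking bonds have made 56% of their change in bond order on average.

What is the sequence? The path runs in one stage. Within it, along the path O6-H6 and N7-H6 change together, and along the path C3-C8 lags behind C8-C2.

How high is the climb? On the convention: barriers are counted from the minimum at the reactant end of the path; unless something else is named they are given in electronic energy, in the gas phase, at ωB97M-V/def2-TZVP//B3LYP-D3(BJ)/def2-SVP. The calculation gives a barrier of 44.0 kcal/mol in electronic energy above the minimum at the reactant end of the path at ωB97M-V/def2-TZVP//B3LYP-D3(BJ)/def2-SVP in the gas phase. The other end of the path is reached with a reaction energy of -4.7 kcal/mol in electronic energy between the minima at the two ends of the path at ωB97M-V/def2-TZVP//B3LYP-D3(BJ)/def2-SVP in the gas phase.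

The verdicts follow, item by item. On the place of the saddle point: the blind forecast that the transition state would be central holds: the saddle point is central. On the carbon-carbon bond that breaks: the blind forecast of 2.05 Å for C8-C2 at the transition state came out 0.11 Å too long, which counts as a hit. On the proton: the forecast of 1.15 Å for O6-H6 came out 0.42 Å too short. On the barrier: the blind forecast of 35.0 kcal/mol for the barrier in electronic energy above the minimum at the reactant end of the path at ωB97M-V/def2-TZVP//B3LYP-D3(BJ)/def2-SVP in the gas phase came out 9.0 kcal/mol too low.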